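`C[CH:6]=[C:7]=[C:8](C)[CH:1]=[CH2:3]`

The ring in which the bonds change has six atoms: C6, C7, C8, C1, C3 and the hydrogen H3. In the reactant `C[CH:6]=[C:7]=[C:8](C)[CH:1]=[CH2:3]` five of the six links of this ring are already bonds. C6 and C7 share one double bond of the cumulated pair, C7 and C8 share the other, C8 carries the vinyl group through C1, C1 is doubly bonded to C3, and C3 holds H3. The sixth link, between H3 and C6, is the gap that has to be bridged.

The products are `C[CH2:6][C:7]#[C:8]C` and `[CH:3]#[CH:1]`. Reading them against the reactant gives the list of changes. C6-H3 forms. C3-H3 breaks. C8-C1 breaks, and with it the two-carbon unit leaves the chain. Around these three events the multiple bonds are redrawn: C1-C3 goes from a double to a triple bond, C8-C7 likewise, and C6-C7 drops to a single bond. The whole reaction is written as `C[CH:6]=[C:7]=[C:8](C)[CH:1]=[CH2:3]>>C[CH2:6][C:7]#[C:8]C.[CH:3]#[CH:1]`.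

The drawings leave several things open. Where on the way from reactant to products does the transition state lie? How far has each of the three bonds that are made or broken come at that point? Does the path have one stage or several? And how high is the top?

Two conventions are needed for what comes next. For the energies, the level is B3LYP-D3(BJ)/def2-SVP in the gas phase and the energies are given in electronic energy, unless something else is named; a barrier is counted from the minimum at the reactant end of the path. For the bonds, by bond order is meant the Wiberg bond order in the IAO basis.

On the shape of the path, the path has a single stage. The place to inspect in detail is the top, where the hydrogen stands between its two carbon atoms and the link from C8 to the vinyl carbon is stretched: at 56% of the stretch of the path in which the bonds change the electronic energy at B3LYP-D3(BJ)/def2-SVP in the gas phase is 73.9 kcal/mol above the minimum at the reactant end of the path, with C6-H3 at 1.23 Å (bond order 0.63), C3-H3 at 1.59 Å (0.28), C8-C1 at 2.11 Å (0.36). As to the position of that point, judged by how far the bond changes have come, the transition state is late. For the relative progress of the three bonds, the analysis of the bond orders states that at the transition state, C6-H3, C3-H3 and C8-C1 are about equally far along.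

The height of this point, taken as a barrier, is a 73.9 kcal/mol barrier in electronic energy above the minimum at the reactant end of the path at B3LYP-D3(BJ)/def2-SVP in the gas phase. A single-point energy on the same geometries gives a 74.6 kcal/mol barrier in electronic energy above the minimum at the reactant end of the path at ωB97M-V/def2-TZVP//B3LYP-D3(BJ)/def2-SVP in the gas phase.

What remains is the product end of the stretch. The things to look at there are the distance between the two fragments, the contact that H3 still keeps with C3, and the energy that remains: at 97% of the stretch of the path in which the bonds change the electronic energy at B3LYP-D3(BJ)/def2-SVP in the gas phase is 61.3 kcal/mol above the minimum at the reactant end of the path, with C6-H3 at 1.11 Å (bond order 0.87), C3-H3 at 1.99 Å (0.05), C8-C1 at 2.50 Å (0.06).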